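Groups first, straight off the drawing: `C[Si:7](C)(C)[O:3]/[CH:6]=[CH:1]\[C:9](C1OCCO1)=[O:4]>>C[Si:7](C)(C)[O:4]/[C:9](C1OCCO1)=[CH:1]\[CH:6]=[O:3]`. As drawn, from left to right, this step is a 1,5-shift of a silyl group between the two oxygens of a silyl enol ether of a 1,3-dicarbonyl compound.

On the left side, a trimethylsilyl group sits on oxygen: Si7 carries three methyl groups and one oxygen, O3. O3 is bonded to C6, a vinylic carbon with one hydrogen. C6 is double-bonded to C1, which also has one hydrogen and is single-bonded to C9. C9 is a ketone carbon with O4 as its carbonyl oxygen, and it bears no hydrogen. Its remaining substituent is a cyclic acetal, a five-membered ring of three carbons and two oxygens, attached through the carbon that lies between the two ring oxygens. None of the bonds in that ring appears among the bonds that change. Both sides are neutral, with no formal charge on any atom, and they are isomers: one molecule on the left, one on the right.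

The stretch to keep in view is O3, C6, C1, C9, O4, five atoms in a chain, with silicon on the O3 end. At silicon, O4-Si7 forms and O3-Si7 breaks, and the three methyl groups stay on Si7. Along the chain, C9-C1 rises to a double bond and C6-O3 rises to a double bond. O4-C9 drops to a single bond, and C1-C6 drops to a single bond. What is new on the right side: a silyl enol ether with the silyl group on O4, and an aldehyde with C6 as its carbonyl carbon and O3 as its carbonyl oxygen. The acetal ring stays on C9, which now carries the carbon-carbon double bond to C1.

In this class one molecule passes through the saddle point; level, geometries and harmonic frequencies: B3LYP-D3(BJ)/def2-SVP; an ideal gas, 298.15 K, 1 atm; barriers count from the reactant at its lowest located minimum. The Gibbs free energy of activation is the electronic barrier plus the changes in zero-point energy and thermal enthalpy, plus the entropy term, which is minus the temperature times the change in entropy. 11.9 kcal/mol in electronic energy, 12.4 kcal/mol in free energy: a correction of +0.5 kcal/mol. One molecule keeps its translation and nearly all its rotation: the entropy term alone comes to +1.4 kcal/mol. Over 106 counted reactions of the class: a median of +1.2 kcal/mol, +0.4 kcal/mol to +2.2 kcal/mol for four in five; here it lies inside that range. A margin of 1.0 kcal/mol around the electronic barrier plus 1.2 kcal/mol took in at least four in five of these reactions: keep it for a further reaction. 11.9 kcal/mol plus 1.2 kcal/mol makes 13.1 kcal/mol; computed: 12.4 kcal/mol; the gap, 0.7 kcal/mol, lies inside the margin.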